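`C[C:5](C)=[S+:6][O-:1].C[C:9]#[C:2]c1cccc(C#N)c1`

How does this sulfine add to this alkyne, and what happens to its bonds along the way?

Let us start with what the drawing tells us. The sulfine carbon C5 carries two methyl groups and is double-bonded to S6, and S6 in turn carries O1; the formal plus charge sits on S6 and the formal minus charge on O1. On the alkyne, C9 carries a methyl group, while C2 carries a benzene ring, and that ring has a cyano group in the meta position. So the two ends of the triple bond bear different groups. Here is the step as drawn: `C[C:5](C)=[S+:6][O-:1].C[C:9]#[C:2]c1cccc(C#N)c1>>C[C:5]1(C)[S:6][O:1][C:2](c2cccc(C#N)c2)=[C:9]1C`. As drawn, from left to right, this step is a 1,3-dipolar cycloaddition of a sulfine (a thiocarbonyl oxide) to an alkyne.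

When we talk about bonds below, bond orders are Wiberg bond orders in the IAO basis. Now read the two sides of the arrow against each other. C5 ends up bonded to C9, and O1 ends up bonded to C2, so two bonds form: C5-C9 and O1-C2. The ring on the right of the arrow holds five atoms, two from the alkyne and three from the sulfine. In the same drawing, C5-S6 drops to a single bond and C9-C2 drops to a double bond. S6 stays attached to both C5 and O1, and the ring closes through it.

The drawing leaves two matters open, and we can take them in turn. For the energies from here on, energies are given in electronic energy at B3LYP-D3(BJ)/def2-SVP in the gas phase, unless something else is named, and a barrier is counted from the complex of the two partners.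

Where does the transition state lie? The transition state lies at 36% of the stretch of the path in which the bonds change, and judged by how far the bond changes have come, the transition state is early. How high does it stand? In the calculation, this step has a 26.0 kcal/mol barrier in electronic energy above the complex of the two partners at B3LYP-D3(BJ)/def2-SVP in the gas phase. Beside it stands a 32.6 kcal/mol barrier in electronic energy above the complex of the two partners at ωB97M-V/def2-TZVP//B3LYP-D3(BJ)/def2-SVP in the gas phase.

Now the second matter. Do C5-C9 and O1-C2 change together, or one after the other? Along the path C5-C9 changes before O1-C2. C5-C9 reaches half of its change at 43% of the stretch of the path in which the bonds change, and O1-C2 reaches half of its change at 61% of that stretch.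

Now look again at the atom pairs, C5 with C9 and O1 with C2. 48% into the stretch of the path in which the bonds change, the electronic energy at B3LYP-D3(BJ)/def2-SVP in the gas phase stands at 23.6 kcal/mol above the complex of the two partners; C5-C9 is 1.99 Å long (bond order 0.58), O1-C2 is 2.15 Å long (0.37). Keep your eye on the same two pairs, C5 with C9 and O1 with C2. 96% into that stretch the energy stands at -21.6 kcal/mol; C5-C9 is 1.58 Å long (bond order 0.94), O1-C2 is 1.50 Å long (0.93). At 96% of that stretch the path is not yet at its end: the energy there lies 23.0 kcal/mol above the minimum at the product end of the path. The calculation gives a reaction energy in electronic energy between the minima at the two ends of the path at B3LYP-D3(BJ)/def2-SVP in the gas phase that comes to -44.6 kcal/mol. Oxidised sulfur needs a larger basis than def2-SVP. With the geometries unchanged, a better level, ωB97M-V/def2-TZVP, gives this step a reaction energy of -38.5 kcal/mol.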